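The structures of `O=[C:9]1[CH:2]=[C:5](c2cccnc2)[CH2:3]1>>O=[C:9]=[CH:2][C:5](c1cccnc1)=[CH2:3]` place a carbonyl oxygen on C9 and a pyridine ring on C5, the ring joined through a carbon meta to its nitrogen, while C2 carries one hydrogen and C3 carries two. The step drawn here, read from left to right, is an electrocyclic ring opening of a cyclobutenone to a vinylketene. On the left stands `O=[C:9]1[CH:2]=[C:5](c2cccnc2)[CH2:3]1`, a ketone whose carbonyl carbon belongs to a four-membered carbon ring, with the pyridine ring as its substituent. On the right stands `[CH2:3]=[C:5]([CH:2]=[C:9]=O)c1cccnc1`, an open chain of four carbons with the same pyridine ring on it. C9-C3, the single bond between the carbonyl carbon and the ring methylene carbon, breaks. Drawn side by side, the two molecules show no new sigma bond: each atom pair bonded on the right is already bonded on the left. The new bonding lies in the order of the bonds in the chain. C9-C2 rises to a double bond, and C9, still double-bonded to oxygen, becomes the central carbon of the ketene unit. C5-C3 rises to a double bond, which makes C3 the methylene end of the chain and places the pyridine ring on the inner carbon of that alkene. C2-C5 drops to a single bond, and it links the ketene unit to the alkene unit. The class is one in which one molecule becomes another; everything here is at B3LYP-D3(BJ)/def2-SVP in the gas phase, the geometries and harmonic frequencies too; for both reaction energies the reactant side's energy is taken off the product side's: a difference between the reactant and the product, each at its lowest located minimum; 298.15 K, every species an ideal gas at 1 atm. The correction of this step is -1.6 kcal/mol: its reaction energy is 0.0 kcal/mol in electronic energy and -1.6 kcal/mol in free energy. The number of molecules stays the same, so translation and nearly all rotation carry over: the entropy term alone comes to -0.9 kcal/mol; beside the entropy term stands -0.7 kcal/mol of zero-point energy and thermal enthalpy. Leaving the class aside and counting all 14,077 computed steps in which one molecule becomes another, none larger than 26 non-hydrogen atoms, the median of the corrections is 0.0 kcal/mol and four in five fall between -1.7 kcal/mol and +2.8 kcal/mol; where no class is known, nothing is added to the electronic reaction energy; keep a margin of 2.8 kcal/mol. In this one class 919 steps are counted: median correction -1.8 kcal/mol, four fifths of them between -2.7 kcal/mol and -0.9 kcal/mol; the step told here stands inside that range. On a further step of the class the estimate of the reaction energy in free energy is its electronic reaction energy less 1.8 kcal/mol, give or take 0.9 kcal/mol, as far as that range reaches from the median; it is the correction's spread that the margin measures: how accurate the reaction energy is at this level is another matter. Worked on this step, the rule by the count of molecules keeps 0.0 kcal/mol; computed: -1.6 kcal/mol; 1.6 kcal/mol apart, inside the count's margin of 2.8 kcal/mol. The class's rule on this step: 0.0 kcal/mol less 1.8 kcal/mol gives -1.8 kcal/mol, 0.2 kcal/mol from the computed -1.6 kcal/mol, inside the class's margin of 0.9 kcal/mol; here the class's rule comes nearer.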